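A: We stand at the reactant end of the path, before any bond has started to change. The reaction as drawn is `Clc1cccc([C:5](=[CH2:4])[N-:9][N+:3]#[C:6]c2ccccc2)c1>>Clc1cccc([C:5]2=[N:9][N:3]=[C:6](c3ccccc3)[CH2:4]2)c1`. On the left, C5 carries the chlorophenyl ring and is double-bonded to C4, a methylene end with two hydrogens. C5 is also bonded to N9, which bears the formal negative charge. N9 is bonded to N3, which bears the formal positive charge, and N3 is triple-bonded to C6, which carries the phenyl ring.

B: The chain runs C4, C5, N9, N3, C6, with a carbon at each terminus. On the right-hand side those two carbons are joined.

A: Yes, C6-C4 forms. The product holds a five-membered ring. In the drawing, N9-C5 rises to a double bond and C5-C4 drops to a single bond. C6-N3 is triple on the left and double on the right. N9 and N3 stay bonded to each other on both sides, and neither carries a formal charge on the right. Both aryl rings stand unchanged in the drawing, one on C5 and one on C6. The step drawn here, read from left to right, is a 1,5-electrocyclisation of an N-vinyl nitrile imine.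

B: On what footing do we count energies and bond orders?

A: Energies are given in electronic energy at B3LYP-D3(BJ)/def2-SVP in the gas phase, unless something else is named, and a barrier is counted from the minimum at the reactant end of the path. Bond orders are Wiberg bond orders in the IAO basis.

B: Then take C6-C4, the bond that joins the methylene carbon to the carbon with the phenyl ring. What length and bond order does it have on the way up?

A: At 24% of the stretch of the path in which the bonds change the electronic energy at B3LYP-D3(BJ)/def2-SVP in the gas phase is 15.8 kcal/mol above the minimum at the reactant end of the path, with C6-C4 at 2.49 Å (bond order 0.24).

B: Where does the transition state lie?

A: The transition state lies at 31% of the stretch of the path in which the bonds change.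

B: How high is the barrier?

A: The calculation finds a barrier in electronic energy above the minimum at the reactant end of the path at B3LYP-D3(BJ)/def2-SVP in the gas phase that comes to 16.2 kcal/mol. Beside it stands a barrier in electronic energy above the minimum at the reactant end of the path at ωB97M-V/def2-TZVP//B3LYP-D3(BJ)/def2-SVP in the gas phase that comes to 12.9 kcal/mol.

B: Is that transition state early or late?

A: Judged by how far the bond change has come at the transition state, 26% (under 40% early, over 60% late), the transition state is early; the per cent of the stretch says where it lies on the way, which is another measure. The path has a single stage.

B: Stay with C6-C4. Where does it reach the midpoint of its change?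

A: C6-C4 reaches half of its change at 48% of the stretch of the path in which the bonds change.

B: What length and bond order does C6-C4 have on the way down from the barrier?

A: At 99% of the stretch of the path in which the bonds change the electronic energy at B3LYP-D3(BJ)/def2-SVP in the gas phase is 23.6 kcal/mol below the minimum at the reactant end of the path, with C6-C4 at 1.66 Å (bond order 0.96). The point at 99% of that stretch is not the path's end: its energy stands 18.4 kcal/mol above the minimum at the product end of the path. The step has a -42.0 kcal/mol reaction energy in electronic energy between the minima at the two ends of the path at B3LYP-D3(BJ)/def2-SVP in the gas phase. This step's reaction energy is better taken from ωB97M-V/def2-TZVP, which on the same geometries gives -52.4 kcal/mol.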